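`CCC(=O)[N-:4][N+:8](C)=[CH2:1].CS[C:6]#[CH:7]>>CCC(=O)[N:4]1[N:8](C)[CH2:1][CH:7]=[C:6]1SC`

`CCC(=O)[N-:4][N+:8](C)=[CH2:1].C[C:6]#[CH:7]>>CCC(=O)[N:4]1[N:8](C)[CH2:1][CH:7]=[C:6]1C`

Read from left to right, both reactions drawn here are of one class: each is a 1,3-dipolar cycloaddition of an azomethine imine to an alkyne.

One change between the two structures: the group on C6 of the alkyne, a methylthio group in the methylthio member, a methyl group in the methyl member. That group is bonded straight to C6, an atom that gains a bond in the reaction, through sulfur in the one case and through carbon in the other. C7, the other alkyne carbon, carries a hydrogen in both. The second partner is the same molecule in both members: an azomethine imine with a methylene end, C1, double-bonded to the positive N8, which bears a methyl group and is joined to the negative N4. N4 carries a propanoyl group. Two bonds form, alike in both members: C1-C7 and N4-C6. No bond breaks as drawn. C1-N8 drops to a single bond, and C7-C6, a triple bond in the alkyne, is a double bond in the product. The ring that closes has five atoms: N4, N8, C1, C7 and C6. Each product is neutral, with a propanoyl group on N4, a methyl group on N8, a methylene at C1, and the varied group on C6.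

Electronic energy and the level B3LYP-D3(BJ)/def2-SVP apply to every barrier here; one set of geometries, from the gas phase, serves both media; gaps of 1.0 kcal/mol or less are left uncalled; the two barriers have the same kind of zero: the separated molecules.

In the gas phase, the methylthio member has a barrier of 5.5 kcal/mol and the methyl member one of 8.6 kcal/mol; the methylthio member's is the lower by 3.1 kcal/mol.

In a conductor-like polarizable continuum model of acetonitrile the calculation gives 7.6 kcal/mol for the methylthio member and 10.7 kcal/mol for the methyl member; the gap is 3.1 kcal/mol, and the lower barrier is the methylthio member's.

From the gas phase to the conductor-like model of acetonitrile the methylthio member's barrier moves by +2.1 kcal/mol and the methyl member's by +2.1 kcal/mol: taken as the methyl member's barrier less the methylthio member's, the gap is +3.1 kcal/mol before the change and after, the same to the tenth.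

With 150 pairs of 171 reactions of this class counted, a gap moves by 0.6 kcal/mol in the median where a barrier moves by 3.3 kcal/mol (sizes alone), and by 1.2 kcal/mol or less in eight pairs of ten; 104 of the pairs have a gap that is called in the gas phase: in the conductor-like model of acetonitrile the order is kept in 83 of these, turned round in none and too close to call in 21; this pair is one of those counted.

Where a further pair of the class comes in, the gap in the gas phase carries over to the conductor-like model of acetonitrile as it is, within 1.2 kcal/mol in eight cases of ten; the barriers themselves move at least twice as far: 3.3 kcal/mol in the median against 0.6 kcal/mol; the 1.2 kcal/mol comes from the spread of the gaps' moves and says nothing of the error of the continuum model.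

With 0.0 kcal/mol, the move of this pair's gap lies within the allowance of 1.2 kcal/mol; the pair's order holds: the methylthio member has the lower barrier in the gas phase and in the conductor-like model of acetonitrile.

How often such an estimate holds was counted on some computed cases of the class; for further cases it may hold less often.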